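The step is drawn as `CC(=O)O[c:7]1nc[cH:4][n:6][n:5]1.c1cc(C[C:9]#[CH:1])co1>>CC(=O)O[c:7]1nc[cH:4][cH:1][c:9]1Cc1ccoc1.[N:6]#[N:5]`. In the triazine ring, C7 carries the acetate group and is bonded to N5 and to a second ring nitrogen. C4 carries a hydrogen and is bonded to N6, and N5 and N6 are bonded to each other. On the alkyne, C9 carries the methylene link to the furan ring, while C1 carries a hydrogen. Two bonds must form, C7-C9 and C4-C1, and two must break, C7-N5 and N6-C4. The ring of `CC(=O)O[c:7]1nc[cH:4][cH:1][c:9]1Cc1ccoc1` keeps C7 with its acetate group, and `[N:6]#[N:5]` carries off N5 and N6.

How high is the barrier of this step, from which point is it counted, and how far does the number move when the same structures are taken to another level?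

The step drawn here, read from left to right, is a Diels-Alder reaction of a triazine or pyridazine with an alkyne in which dinitrogen leaves in the same kinetic step. From the saddle point the path followed at this level leads down to the aromatic ring and dinitrogen and passes the bicyclic adduct's geometry without stopping at a minimum.

For the height itself, what follows is electronic energy at ωB97M-V/def2-TZVP on geometries from B3LYP-D3(BJ)/def2-SVP in the gas phase, with each barrier counted from the separated molecules, wherever nothing else is named. The saddle point stands at a barrier of 26.8 kcal/mol above the separated molecules, in electronic energy at ωB97M-V/def2-TZVP//B3LYP-D3(BJ)/def2-SVP in the gas phase.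

The two partners also form a complex at the reactant end of the path, and this minimum offers a second zero. Taken from there, the same saddle point has a barrier of 34.7 kcal/mol above the complex of the two partners, in electronic energy at ωB97M-V/def2-TZVP//B3LYP-D3(BJ)/def2-SVP in the gas phase. The distance between the two zeros can be stated at the level of the geometries as well. Counted from the complex of the two partners the barrier in electronic energy at B3LYP-D3(BJ)/def2-SVP in the gas phase is 11.6 kcal/mol higher than counted from the separated molecules. One caution: in a basis of this size each partner borrows the other's basis functions once the two are close, which lowers the complex and the transition state by a few kcal/mol against the separated molecules (basis-set superposition).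

What do other levels give on the same structures? With the saddle point and the minima on both sides kept as optimised at B3LYP-D3(BJ)/def2-SVP, the barrier in electronic energy above the separated molecules in the gas phase comes to 20.3 kcal/mol at B3LYP-D3(BJ)/def2-SVP, 26.9 kcal/mol at M06-2X/def2-TZVP, 17.8 kcal/mol at PBE0-D3(BJ)/def2-SVP, 22.5 kcal/mol at PBE0-D3(BJ)/def2-TZVP and 26.8 kcal/mol at ωB97M-V/def2-TZVP. Set against the level of the geometries, going from B3LYP-D3(BJ)/def2-SVP to M06-2X/def2-TZVP//B3LYP-D3(BJ)/def2-SVP, in electronic energy in the gas phase, raises the barrier, counted from the separated molecules, by 6.6 kcal/mol. Next, going from B3LYP-D3(BJ)/def2-SVP to PBE0-D3(BJ)/def2-SVP//B3LYP-D3(BJ)/def2-SVP, in electronic energy in the gas phase, lowers the barrier, counted from the separated molecules, by 2.5 kcal/mol, and going from B3LYP-D3(BJ)/def2-SVP to PBE0-D3(BJ)/def2-TZVP//B3LYP-D3(BJ)/def2-SVP, in electronic energy in the gas phase, raises the barrier, counted from the separated molecules, by 2.2 kcal/mol.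

Where does the step lead? The step has a reaction energy of -97.5 kcal/mol between the minima at the two ends of the path, in electronic energy at ωB97M-V/def2-TZVP//B3LYP-D3(BJ)/def2-SVP in the gas phase. The geometry level gives a reaction energy of -94.3 kcal/mol between the minima at the two ends of the path, in electronic energy at B3LYP-D3(BJ)/def2-SVP in the gas phase.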